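The question is which bonds change in the step `[C@H:6]1([C@@]2(S(=O)(=O)N(c3ccccc3)[CH2:4]1)CCN(Cc1cc(Cl)c(Cl)cc1)C2)[O:1][C:2](C)=[O:5]>>[OH:5][C:2](=[O:1])C.c1cc(c(cc1CN1CC[C@]2(C1)S(N(c1ccccc1)[CH:4]=[CH:6]2)(=O)=O)Cl)Cl`, what the transition state looks like, and how high the barrier is.

The reactant holds a five-membered ring made of a sulfonyl sulfur, a nitrogen bearing a phenyl group, and three carbons. That ring shares one carbon with a second five-membered ring, in which a nitrogen carries a dichlorobenzyl group. C6 bears the acetate through O1 and one hydrogen, and it is bonded to C4 and to the shared carbon, which also bears the sulfur. C4 bears H4 and a second hydrogen, and it is bonded to the phenyl-bearing nitrogen. The carbonyl carbon of the acetate is C2, and O5 is its doubly bonded oxygen.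

As drawn, O5-H4 forms, O1-C6 breaks and C4-H4 breaks. C2-O5 drops to a single bond, C2-O1 becomes double, and C6-C4 becomes double. In the product `Clc1cc(ccc1Cl)CN1CC[C@]2(C1)S(=O)(=O)N([CH:4]=[CH:6]2)c1ccccc1`, C4 and C6 each carry one hydrogen, and the other product `OC(C)=O` is acetic acid. Read left to right, the step is a loss of acetic acid from an acetate.

Three questions are open. Does H4 stand nearer to O5 or to C4 in the transition state? How far have O1-C6 and C4-H4 stretched there? How do the two carbon-oxygen bonds at C2 compare?

The optimised reactant has an O1-C6 length of 1.44 Å at the path's reactant end and C4-H4 measuring 1.08 Å at the reactant end. Acetic acid has O5-H4 at 0.98 Å at the path's end. Set beside these values, the calculation places 1.24 Å for O5-H4 and 1.95 Å for O1-C6 and 1.37 Å for C4-H4 at the saddle.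

In what comes now, GFN2-xTB yielded the Wiberg bond orders. The three bonds drawn as forming or breaking have O5-H4 with a bond order of 0.43 at the saddle point, O1-C6 with a bond order of 0.33 and C4-H4 with a bond order of 0.39. The three bonds that change between single and double have C2-O5 with a bond order of 1.39, C2-O1 with a bond order of 1.49 and C6-C4 with a bond order of 1.34.

What is the barrier, and where does the step come out? For the energies, barriers count from the reactant-side minimum, in gas-phase electronic energy. A neural network potential named OrbMol v2 gave structures and energies. The potential stands in for ωB97M-V with def2-TZVPD. Each electronic energy carries a correction from a small network trained on similar steps at the potential's target DFT level. The climb comes out as a barrier of 45.7 kcal/mol. For the overall step the computation returns a 3.1 kcal/mol reaction energy between the minima at either end, where the products stay together as one complex. The barrier is that of one initial conformer. The electronic energies hold no zero-point energy, while a hydrogen moves in this step.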